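Which of the two new bonds forms first when `CC(C)=C=O` meets `C#CC(C)=O`, and how high is the barrier?

Good question, and we can start with the drawing alone. Here is the reaction as drawn: `C[C:7](C)=[C:3]=O.CC(=O)[C:1]#[CH:2]>>CC(=O)[C:1]1=[CH:2][C:7](C)(C)[C:3]1=O`. In the ketene, C7 carries two methyl groups and is double-bonded to C3, and C3 is double-bonded to the oxygen. In the alkyne, C1 carries the acetyl group, C2 carries a single hydrogen, and a triple bond joins the two. C7-C2 and C3-C1 are the bonds that form, so C7 ends up joined to C2 and C3 to C1. C1-C2 drops to a double bond, and C7-C3 drops to a single bond. The drawn product holds a four-membered ring with the acetyl group still attached. As drawn, from left to right, this step is a [2+2] cycloaddition of a ketene with an alkyne to a cyclobutenone.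

Let me tell you what one would expect from these structures alone. The forecaster reasoned that the two methyl groups would make C7 the electron-rich end of the ketene. It reasoned that the acetyl group would make C2 a strongly electrophilic acceptor. The forecaster expected C7-C2 to form first and C3-C1 to close afterward. The forecaster pictured a saddle with one bond far advanced and the other barely begun. Such a saddle should give a path in two stages. The forecaster concluded that the transition state would be central. The forecaster argued that the stiff triple bond would make the climb harder and that the methyl groups on the ketene would help.

Now to the calculation, beginning with a word on the numbers: what follows is electronic energy at B3LYP-D3(BJ)/def2-SVP in the gas phase wherever nothing else is named, with each barrier counted from the complex of the two partners. Also, charges are IAO charges and bond orders are Wiberg bond orders in the IAO basis.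

Put your eye on the pairs C7, C2 and C3, C1: 1% into the stretch of the path in which the bonds change, the electronic energy at B3LYP-D3(BJ)/def2-SVP in the gas phase stands at 16.4 kcal/mol above the complex of the two partners; C7-C2 is 2.89 Å long (bond order 0.02), C3-C1 is 2.35 Å long (0.09).

Where does the transition state lie? The transition state lies at 21% of the stretch of the path in which the bonds change. The blind forecast that the transition state would be central does not hold: judged by how far the bond changes have come at the transition state, 36% on average (under 40% early, over 60% late), the transition state is early; the per cent of the stretch says where it lies on the way, which is another measure.

Next comes the height of that saddle. The calculation gives a 31.6 kcal/mol barrier in electronic energy above the complex of the two partners at ωB97M-V/def2-TZVP//B3LYP-D3(BJ)/def2-SVP in the gas phase. The path's own figure is a 26.9 kcal/mol barrier in electronic energy above the complex of the two partners at B3LYP-D3(BJ)/def2-SVP in the gas phase. The blind forecast of 27.0 kcal/mol for the barrier in electronic energy above the complex of the two partners at B3LYP-D3(BJ)/def2-SVP in the gas phase came out 0.1 kcal/mol too high, which counts as a hit.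

And do C7-C2 and C3-C1 change together, or one after the other? The blind forecast that C7-C2 would change before C3-C1 along the path does not hold: along the path C7-C2 lags behind C3-C1. Take each bond on its own terms: C3-C1 is half changed at 21% of the stretch of the path in which the bonds change, and C7-C2 is half changed at 50% of that stretch. At the saddle itself, at the transition state, C3-C1 is further along than C7-C2. Regarding the shape of the path, the blind forecast that the path would run in two stages does not hold: along the path the bonds change in one stage.

Now look again at C7-C2 and C3-C1: 99% into the stretch of the path in which the bonds change, the electronic energy at B3LYP-D3(BJ)/def2-SVP in the gas phase stands at 15.9 kcal/mol below the complex of the two partners; C7-C2 is 1.59 Å long (bond order 0.93), C3-C1 is 1.50 Å long (0.96). At 99% of that stretch the path is not yet at its end: the energy there lies 26.0 kcal/mol above the minimum at the product end of the path. The calculation finds a reaction energy in electronic energy between the minima at the two ends of the path at B3LYP-D3(BJ)/def2-SVP in the gas phase that comes to -41.9 kcal/mol.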